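`COC[C:7]1([C:4](=O)[N:6]=[N+:3]=[N-:9])CC1>>COC[C:7]1([N:6]=[C:4]=O)CC1.[N:3]#[N:9]`

`O=[C:4]([N:6]=[N+:3]=[N-:9])[C:7]1(c2cccnc2)CC1>>[N:9]#[N:3].O=[C:4]=[N:6][C:7]1(c2cccnc2)CC1`

The two reactions drawn here belong to one class: read from left to right, each is a Curtius rearrangement.

Only the group on C7 differs between the two structures: the methoxymethyl member carries a methylene carbon bearing a methoxy group, and the 3-pyridyl member carries a pyridine ring, joined through a carbon that has one ring carbon between it and the ring nitrogen. Everything else is shared. Each starting material is an acyl azide. C7 is a carbon of a cyclopropane ring, and it also holds the carbonyl carbon C4, which bears the oxygen and the azide chain N6, N3, N9. In both reactions C7-C4 breaks, N6-N3 breaks and the new bond C7-N6 forms. C4-N6 rises to a double bond, and N3-N9 ends as the triple bond of a nitrogen molecule. The changed group stands directly on a reacting atom: C7 is the carbon that trades its bond to C4 for one to N6. The three-membered ring stays intact. The products are nitrogen gas and an isocyanate, whose nitrogen N6 is bound to the ring carbon C7, and the methoxymethyl or 3-pyridyl group remains on that same carbon.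

The geometries come from B3LYP-D3(BJ)/def2-SVP for both levels; no lower barrier is named where the two lie within 1.0 kcal/mol; the barriers are given in electronic energy, in the gas phase; for either member a barrier is the height above the reactant at its lowest located minimum.

At B3LYP-D3(BJ)/def2-SVP the calculation gives 41.2 kcal/mol for the methoxymethyl member and 38.2 kcal/mol for the 3-pyridyl member; the 3-pyridyl member's is the lower by 3.0 kcal/mol.

At ωB97M-V/def2-TZVP the barrier is 32.3 kcal/mol for the methoxymethyl member and 30.4 kcal/mol for the 3-pyridyl member; between the two lies a gap of 1.9 kcal/mol, the 3-pyridyl member being the lower.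

The change from B3LYP-D3(BJ)/def2-SVP to ωB97M-V/def2-TZVP moves the methoxymethyl member's barrier by -8.9 kcal/mol and the 3-pyridyl member's by -7.8 kcal/mol; taken as the 3-pyridyl member's barrier less the methoxymethyl member's, the gap is -3.0 kcal/mol at B3LYP-D3(BJ)/def2-SVP and -1.9 kcal/mol at ωB97M-V/def2-TZVP, a move of 1.1 kcal/mol.

Taking the counted pairs of the class together, 238 pairs of 183 reactions, a gap moves by 0.2 kcal/mol in the median where a barrier moves by 8.3 kcal/mol (sizes alone), and by 0.9 kcal/mol or less in eight pairs of ten; 100 of the pairs have a gap that is called at B3LYP-D3(BJ)/def2-SVP: at ωB97M-V/def2-TZVP the order is kept in 73 of these, turned round in none and too close to call in 27; the class's count takes in this pair too.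

For a further pair of this class, what the gap is at B3LYP-D3(BJ)/def2-SVP serves as the estimate at ωB97M-V/def2-TZVP, and eight of ten stay within 0.9 kcal/mol of that; against a gap's 0.2 kcal/mol, a barrier's own median move is 8.3 kcal/mol: twice as much or more; what is counted is what the change of level does to a pair's gap, not the error of either level.

Worked on this pair: a move of 1.1 kcal/mol, beyond the allowance of 0.9 kcal/mol; the pair's order holds: the 3-pyridyl member has the lower barrier at B3LYP-D3(BJ)/def2-SVP and at ωB97M-V/def2-TZVP.

How often such an estimate holds was counted on some computed cases of the class; for further cases it may hold less often.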